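`CC[C:3](C(=O)OC)=[N+:8]=[N-:9].CS[C:4]#[CH:7]`

Notes to self on a ring of five atoms, C3, N8, N9, C7 and C4, where the bonds change: `CC[C:3](C(=O)OC)=[N+:8]=[N-:9].CS[C:4]#[CH:7]>>CC[C@@:3]1(C(=O)OC)[N:8]=[N:9][CH:7]=[C:4]1SC`. C3 is the diazo carbon, and it carries an ethyl group and the methyl ester group. The alkyne has the methylthio group on C4 and a hydrogen on C7. Two bonds form, C3-C4 and N9-C7, so the chain C3, N8, N9 closes onto the two alkyne carbons. C3-N8 drops to a single bond. The product has a double bond between N8 and N9 and another between C4 and C7. As drawn, from left to right, this step is a 1,3-dipolar cycloaddition of a diazo compound to an alkyne. The optimised transition state has the ester carbonyl group s-trans.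

How high is this saddle point? And what becomes of that number on the way from bare electronic energy to zero-point energy, to enthalpy, to free energy, to another treatment of the low modes and to another standard state?

Bare electronic energy first. What follows is electronic energy at ωB97M-V/def2-TZVP on geometries from B3LYP-D3(BJ)/def2-SVP in the gas phase, with each barrier counted from the separated molecules, wherever nothing else is named. For this saddle point the calculation has a 15.6 kcal/mol barrier above the separated molecules, in electronic energy at ωB97M-V/def2-TZVP//B3LYP-D3(BJ)/def2-SVP in the gas phase. With zero-point energy included, the step shows a 16.3 kcal/mol barrier above the separated molecules, in electronic energy with zero-point energy at ωB97M-V/def2-TZVP//B3LYP-D3(BJ)/def2-SVP in the gas phase. At B3LYP-D3(BJ)/def2-SVP in the gas phase, electronic energy with zero-point energy in place of electronic energy moves the barrier, counted from the separated molecules, by 0.7 kcal/mol: the two values count as about the same. Enthalpy comes next, and the step carries a 15.9 kcal/mol barrier above the separated molecules, in enthalpy at ωB97M-V/def2-TZVP//B3LYP-D3(BJ)/def2-SVP in the gas phase. At B3LYP-D3(BJ)/def2-SVP in the gas phase, enthalpy in place of electronic energy moves the barrier, counted from the separated molecules, by 0.3 kcal/mol: the two values count as about the same.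

With the harmonic treatment and a pressure reference, the step carries a 29.2 kcal/mol barrier above the separated molecules, in free energy (harmonic, 1 atm) at ωB97M-V/def2-TZVP//B3LYP-D3(BJ)/def2-SVP in the gas phase. At B3LYP-D3(BJ)/def2-SVP in the gas phase, free energy (harmonic, 1 atm) in place of electronic energy raises the barrier, counted from the separated molecules, by 13.6 kcal/mol. Switching the low modes to Grimme's treatment, the saddle point comes out at a 29.9 kcal/mol barrier above the separated molecules, in free energy (low modes after Grimme, 1 atm) at ωB97M-V/def2-TZVP//B3LYP-D3(BJ)/def2-SVP in the gas phase.

A standard state is the reference condition to which a free energy is tied: for a dissolved species a fixed concentration, for a gas a fixed pressure. Moving to the concentration reference, the harmonic treatment carries a 27.3 kcal/mol barrier above the separated molecules, in free energy (harmonic, 1 M) at ωB97M-V/def2-TZVP//B3LYP-D3(BJ)/def2-SVP in the gas phase. Keeping that reference, Grimme's low modes give a 28.0 kcal/mol barrier above the separated molecules, in free energy (low modes after Grimme, 1 M) at ωB97M-V/def2-TZVP//B3LYP-D3(BJ)/def2-SVP in the gas phase.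

Now, where the step leads. The step ends with a reaction energy of -43.5 kcal/mol between the minima at the two ends of the path, in electronic energy at B3LYP-D3(BJ)/def2-SVP in the gas phase. The path shows a reaction energy of -46.8 kcal/mol between the minima at the two ends of the path, in electronic energy at ωB97M-V/def2-TZVP//B3LYP-D3(BJ)/def2-SVP in the gas phase.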